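We begin at the metal and put the whole step on the board: `[Rh+2:1]<-1<-2<-3<-4(<-[n:3]5c(-c6cccc[cH:4]6)ncc(c5CC(C)C)C(OCC)=O)([O:5]C(C)=[O:2])<-[c]5([c]1([c-]4([c]3([c]25C)C)C)C)C>>[Rh+2:1]<-1<-2<-3<-45(<-[O:5]=C(C)[OH:2])(<-[n:3]6c(-c7cccc[c:4]75)ncc(c6CC(C)C)C(=O)OCC)<-[c]5(C)[c-]4(C)[c]1(C)[c]3([c]25C)C` The ligands of Rh1 at the start include pentamethylcyclopentadienyl and acetate, and N3 of a pyrimidine ring holds on as well. The neural network potential OrbMol v2 gave both geometries and energies. Next to N3, one ring carbon carries a phenyl group and the other carries an isobutyl group, with an ethyl ester on the carbon beyond it. C4 is the ortho carbon of that phenyl group, and it bears H4. The acetate holds the metal through O5, while its carbonyl oxygen O2 points away from the metal in the drawing. In kind, the step is a metalation of an aromatic carbon by rhodium, with the proton passed to a bound carboxylate. As drawn, Rh1-C4 and H4-O2 form, and C4-H4 breaks. A new ring forms through Rh1, N3, the two carbons joining the pyrimidine to the phenyl group, and C4, and at the finish acetic acid stays on the metal through O5.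

The drawing leaves us some questions. Has C4 already reached the metal before anything moves? At the start C4 touches Rh1, though the drawing shows no bond. Does the barrier include the acetate letting go of its second oxygen? Opening the carboxylate chelate comes before this step and is not in the barrier. What charge do we carry, and does anything balance it? The complex is a singly charged cation, treated without a counterion.

How far along is the transfer at the top? Rh1-C4 reads 2.21 Å at the top, against 2.54 Å at the outset and 2.03 Å at the finish. C4-H4 is 1.10 Å at the outset and 1.32 Å at the top. H4-O2 is 1.33 Å at the top and 0.98 Å at the finish. Does the proton travel in line or along a bent path? At the top the angle C4-H4-O2 comes to 166°. We turn to the atoms that stay on the metal. At the top Rh1-N3 comes to 2.15 Å; it is 2.17 Å at the outset and 2.13 Å at the finish, and at the top Rh1-O5 reads 2.10 Å; it is 2.05 Å at the outset and 2.17 Å at the finish. The angle O5-Rh1-C4 is 101° at the top, and at the top the angle N3-Rh1-C4 is 77°, at the finish 79°.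

Now we write down the energies. OrbMol v2 imitates ωB97M-V/def2-TZVPD, and a small network taught at that level on similar steps corrected its electronic energies. Zero-point energy is not part of the electronic energies, and a hydrogen moves in this step. Values are gas-phase electronic energy, counted from the starting form. The path takes a climb of 6.0 kcal/mol to the saddle point. The barrier comes from a single initial conformer. The step ends 10.3 kcal/mol below its start. Just this step of the cycle was computed.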